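`[Cl:7][C:6][Cl:8].CC(C)(C)OC[C:1]#[CH:3]`

I start with what sits on the reacting atoms. C6 holds two chlorines, Cl7 and Cl8, and no other group. C3 bears one hydrogen. C1 bears a methylene group, and that methylene carries the oxygen of a tert-butyl ether. Here is the step as drawn: `[Cl:7][C:6][Cl:8].CC(C)(C)OC[C:1]#[CH:3]>>CC(C)(C)OC[C:1]1=[CH:3][C@:6]1([Cl:7])[Cl:8]`. As drawn, from left to right, this step is an addition of a singlet carbene to an alkyne (a cyclopropene forms). Two bonds form, C6-C3 and C6-C1. The product is drawn with a three-membered ring.

How high should the barrier be? The forecaster reasoned that the two chlorines would feed lone-pair density into the empty orbital of C6 and raise the barrier somewhat. It thought the carbene would still want pi density. The forecaster judged that the ether oxygen would sit too far off to change the triple bond much. It reasoned that a triple bond would be a poorer partner than a double bond, since its pi electrons would be held tightly and a linear unit would have to distort. The forecaster expected a real barrier.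

The energy of the step was a separate matter. The forecaster reasoned that two new sigma bonds in place of one pi bond should release a great deal of energy. It also reasoned that the small ring with its double bond would give some of that back, and that the chlorine stabilisation of the carbene would be lost. The forecaster concluded that the step should still be clearly exothermic.

Now I need numbers. What follows is electronic energy at ωB97M-V/def2-TZVP on geometries from B3LYP-D3(BJ)/def2-SVP in the gas phase wherever nothing else is named, with each barrier counted from the separated molecules. The calculation gives a barrier of 2.5 kcal/mol in electronic energy above the separated molecules at ωB97M-V/def2-TZVP//B3LYP-D3(BJ)/def2-SVP in the gas phase. The blind forecast of 9.0 kcal/mol for the barrier in electronic energy above the separated molecules at ωB97M-V/def2-TZVP//B3LYP-D3(BJ)/def2-SVP in the gas phase came out 6.5 kcal/mol too high.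

I work through the kinds of energy one at a time. Zero-point energy comes in, and I get a barrier of 3.1 kcal/mol in electronic energy with zero-point energy above the separated molecules at ωB97M-V/def2-TZVP//B3LYP-D3(BJ)/def2-SVP in the gas phase. Enthalpy gives a barrier of 2.9 kcal/mol in enthalpy above the separated molecules at ωB97M-V/def2-TZVP//B3LYP-D3(BJ)/def2-SVP in the gas phase. The harmonic free energy gives a barrier of 14.3 kcal/mol in free energy (harmonic, 1 atm) above the separated molecules at ωB97M-V/def2-TZVP//B3LYP-D3(BJ)/def2-SVP in the gas phase.

Next I deal with the soft vibrations. In the treatment after Grimme, each vibration's entropy lies between that of a harmonic oscillator and that of a free rotor, the softer the vibration the closer to the rotor, while zero-point energy and enthalpy stay harmonic. That treatment gives a barrier of 15.3 kcal/mol in free energy (low modes after Grimme, 1 atm) above the separated molecules at ωB97M-V/def2-TZVP//B3LYP-D3(BJ)/def2-SVP in the gas phase.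

The standard state is next. The harmonic treatment now gives a barrier of 12.4 kcal/mol in free energy (harmonic, 1 M) above the separated molecules at ωB97M-V/def2-TZVP//B3LYP-D3(BJ)/def2-SVP in the gas phase. The Grimme treatment gives a barrier of 13.4 kcal/mol in free energy (low modes after Grimme, 1 M) above the separated molecules at ωB97M-V/def2-TZVP//B3LYP-D3(BJ)/def2-SVP in the gas phase.

Now I move the zero. The new count gives a barrier of 6.1 kcal/mol in electronic energy above the complex of the two partners at ωB97M-V/def2-TZVP//B3LYP-D3(BJ)/def2-SVP in the gas phase. The Grimme free energy from there is a barrier of 7.2 kcal/mol in free energy (low modes after Grimme, 1 M) above the complex of the two partners at ωB97M-V/def2-TZVP//B3LYP-D3(BJ)/def2-SVP in the gas phase. Counted from the complex of the two partners the barrier in electronic energy at B3LYP-D3(BJ)/def2-SVP in the gas phase is 6.1 kcal/mol higher than counted from the separated molecules. The depth of the complex is no sharp number here: in a double-zeta basis close partners borrow each other's basis functions, and that lowers both the complex and the transition state by a few kcal/mol against the separated molecules.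

Where does the step lead? The path ends with a reaction energy in electronic energy between the minima at the two ends of the path at ωB97M-V/def2-TZVP//B3LYP-D3(BJ)/def2-SVP in the gas phase that comes to -64.9 kcal/mol. The geometry level has a reaction energy in electronic energy between the minima at the two ends of the path at B3LYP-D3(BJ)/def2-SVP in the gas phase that comes to -67.9 kcal/mol. The relaxed molecules show a reaction energy in electronic energy between the separate, relaxed molecules of the two sides at ωB97M-V/def2-TZVP//B3LYP-D3(BJ)/def2-SVP in the gas phase that comes to -68.5 kcal/mol. The blind forecast of -37.0 kcal/mol for the reaction energy in electronic energy between the separate, relaxed molecules of the two sides at ωB97M-V/def2-TZVP//B3LYP-D3(BJ)/def2-SVP in the gas phase came out 31.5 kcal/mol too high.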